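`NC(=O)[CH:1]=[CH2:10].Fc1ccc([C:5](=[O:2])[O:7][OH:8])cc1`

What is the barrier of the step below, and how does the quoted number depend on the level of theory?

C1 carries the primary amide group, and C10 is a methylene end. O8 is the outer oxygen of the peroxide chain and bears H8, while O7 links it to C5, the carbonyl carbon that also holds O2 and the fluorinated aryl ring. As drawn, the step reads `NC(=O)[CH:1]=[CH2:10].Fc1ccc([C:5](=[O:2])[O:7][OH:8])cc1>>NC(=O)[C@H:1]1[CH2:10][O:8]1.Fc1ccc([C:5]([OH:2])=[O:7])cc1`. As drawn, from left to right, this step is an epoxidation of an alkene by a peracid (the Prilezhaev reaction). C10-O8 and C1-O8 form, H8-O2 forms, and O8-H8 and O8-O7 break. C10-C1 drops to a single bond, C5-O2 drops to a single bond, and O7-C5 rises to a double bond. The oxygen ends up in the three-membered ring of `NC(=O)[C@H]1CO1`, and the peracid becomes the acid `O=C(O)c1ccc(F)cc1`.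

From these structures the forecaster reasoned that the arriving oxygen would be electrophilic. It expected the amide group on C1 to drain electron density from the double bond. That should raise the barrier above that of a simple terminal alkene. The forecaster expected the fluorine on the ring to lower the barrier a little. For the reaction energy, the forecaster reasoned that a weak oxygen-oxygen bond and a carbon-carbon pi bond would be traded for two strong carbon-oxygen sigma bonds. It expected this exchange to run downhill, with the lost conjugation between alkene and amide trimming it slightly.

In the saddle point treated here, the amide carbonyl group is s-trans to the reacting double bond. Unless something else is named, barriers are counted from the separated molecules and given in electronic energy, in the gas phase, at ωB97M-V/def2-TZVP//B3LYP-D3(BJ)/def2-SVP. For this step the calculation arrives at a barrier that comes to 24.9 kcal/mol in electronic energy above the separated molecules at ωB97M-V/def2-TZVP//B3LYP-D3(BJ)/def2-SVP in the gas phase. The blind forecast of 20.0 kcal/mol for the barrier in electronic energy above the separated molecules at ωB97M-V/def2-TZVP//B3LYP-D3(BJ)/def2-SVP in the gas phase proved 4.9 kcal/mol too low.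

The level of theory comes next. With the saddle point and the minima on both sides kept as optimised at B3LYP-D3(BJ)/def2-SVP, the barrier in electronic energy above the separated molecules in the gas phase comes to 13.1 kcal/mol at B3LYP-D3(BJ)/def2-SVP, 26.6 kcal/mol at M06-2X/6-311+G(d,p), 23.2 kcal/mol at ωB97X-D/def2-SVP and 24.9 kcal/mol at ωB97M-V/def2-TZVP. Going from B3LYP-D3(BJ)/def2-SVP to M06-2X/6-311+G(d,p)//B3LYP-D3(BJ)/def2-SVP, in electronic energy in the gas phase, raises the barrier, counted from the separated molecules, by 13.5 kcal/mol. In the same way, going from B3LYP-D3(BJ)/def2-SVP to ωB97X-D/def2-SVP//B3LYP-D3(BJ)/def2-SVP, in electronic energy in the gas phase, raises the barrier, counted from the separated molecules, by 10.1 kcal/mol.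

Now to where the step leads. The step ends with a reaction energy that comes to -56.9 kcal/mol in electronic energy between the minima at the two ends of the path at ωB97M-V/def2-TZVP//B3LYP-D3(BJ)/def2-SVP in the gas phase. The same path has a reaction energy that comes to -57.6 kcal/mol in electronic energy between the minima at the two ends of the path at B3LYP-D3(BJ)/def2-SVP in the gas phase. The reaction also has a reaction energy that comes to -50.9 kcal/mol in electronic energy between the separate, relaxed molecules of the two sides at ωB97M-V/def2-TZVP//B3LYP-D3(BJ)/def2-SVP in the gas phase. The blind forecast of -48.0 kcal/mol for the reaction energy in electronic energy between the separate, relaxed molecules of the two sides at ωB97M-V/def2-TZVP//B3LYP-D3(BJ)/def2-SVP in the gas phase proved 2.9 kcal/mol too high.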